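`Fc1cccc([C:2]#[N+:3][O-:7])c1.C[C:9]#[C:6]Br`

The ring in which the bonds change consists, at the saddle point, of the five reacting atoms C2, N3, O7, C9 and C6 of the step `Fc1cccc([C:2]#[N+:3][O-:7])c1.C[C:9]#[C:6]Br>>C[c:9]1[o:7][n:3][c:2](-c2cccc(F)c2)[c:6]1Br`. As drawn, from left to right, this step is a 1,3-dipolar cycloaddition of a nitrile oxide to an alkyne. The structures show which atoms meet. In `[O-:7][N+:3]#[C:2]c1cccc(F)c1` the chain runs from C2, which carries the fluorinated benzene ring, through N3 to O7; N3 bears a formal positive charge and O7 a formal negative one. In `C[C:9]#[C:6]Br` the triple bond joins C9, which carries the methyl group, to C6, which carries the bromine. The ends of the chain meet the ends of the triple bond: C2-C6 forms and O7-C9 forms, two new bonds. In `C[c:9]1[o:7][n:3][c:2](-c2cccc(F)c2)[c:6]1Br` C6 bears the bromine, C9 the methyl group and C2 the fluorinated benzene ring, all on a five-membered ring.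

The saddle point and the minima on both sides were optimised at B3LYP-D3(BJ)/def2-SVP in gas phase, and every other level here is a single point on those structures. How high is the barrier at that level, what do the two other levels give on these structures, and how far do their barriers stand from that of the geometry's own level?

Throughout, energies are given in electronic energy at B3LYP-D3(BJ)/def2-SVP in the gas phase and a barrier is counted from the separated molecules, unless something else is named. The calculation finds a barrier of 11.9 kcal/mol in electronic energy above the separated molecules at B3LYP-D3(BJ)/def2-SVP in the gas phase. The next level takes the dispersion term out of the energy. Its single point yields a barrier of 19.6 kcal/mol in electronic energy above the separated molecules at B3LYP/def2-SVP//B3LYP-D3(BJ)/def2-SVP in the gas phase. The last level has another density functional and another basis set. Its single point returns a barrier of 19.5 kcal/mol in electronic energy above the separated molecules at M06-2X/def2-TZVP//B3LYP-D3(BJ)/def2-SVP in the gas phase.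

Now the two ends of the step. For the whole reaction, the calculation has a -83.4 kcal/mol reaction energy in electronic energy between the separate, relaxed molecules of the two sides at B3LYP-D3(BJ)/def2-SVP in the gas phase. The second level assigns the step a -75.3 kcal/mol reaction energy in electronic energy between the separate, relaxed molecules of the two sides at B3LYP/def2-SVP//B3LYP-D3(BJ)/def2-SVP in the gas phase. The third level assigns it a -81.7 kcal/mol reaction energy in electronic energy between the separate, relaxed molecules of the two sides at M06-2X/def2-TZVP//B3LYP-D3(BJ)/def2-SVP in the gas phase.

What, then, are the shifts of the barrier, taken in the same order of levels? For the dispersion term, at B3LYP-D3(BJ)/def2-SVP, in electronic energy, the D3(BJ) dispersion term lowers the barrier, counted from the separated molecules, by 7.7 kcal/mol. For the last level, with B3LYP-D3(BJ)/def2-SVP as the reference, M06-2X/def2-TZVP//B3LYP-D3(BJ)/def2-SVP gives a barrier, counted from the separated molecules, that is 7.6 kcal/mol higher, in electronic energy in the gas phase.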